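Student: When someone quotes the barrier for this cycloaddition, which number do they mean?

Tutor: Look at the structures before any number. The dipole `Br[C:9]#[N+:7][O-:3]` carries a bromine on C9, and its chain runs from C9 through N7 to the formally negative O3. The alkene `N#CCOC(=O)[CH:5]=[CH2:4]` has an unsubstituted methylene end, C4, while C5 bears the ester group, whose tail ends in a cyano group. In the product `N#CCOC(=O)[C@@H:5]1[C:9](Br)=[N:7][O:3][CH2:4]1` the C9-C5 bond forms and the O3-C4 bond forms, so a ring closes. At the transition state the reacting atoms form a ring of five atoms, and the calculation follows the shape in which the ester carbonyl group is s-cis to the reacting C4-C5 double bond.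

From the structures alone, the forecaster reasoned that the ester group should make the alkene a good partner for the oxygen end of the dipole. The forecaster thought that bromine should raise the dipole's reactivity slightly. It reasoned that the climb would be typical of this class of additions. The forecaster argued that two new sigma bonds bought with two pi bonds should release much energy, and it thought that ring closure and lost conjugation would offset only part of that.

Now a convention is needed: energies are given in electronic energy at ωB97M-V/def2-TZVP//B3LYP-D3(BJ)/def2-SVP in the gas phase, unless something else is named, and a barrier is counted from the separated molecules. For this saddle point the calculation finds a barrier in electronic energy above the separated molecules at ωB97M-V/def2-TZVP//B3LYP-D3(BJ)/def2-SVP in the gas phase that comes to 7.7 kcal/mol. The blind forecast of 13.0 kcal/mol for the barrier in electronic energy above the separated molecules at ωB97M-V/def2-TZVP//B3LYP-D3(BJ)/def2-SVP in the gas phase came out 5.3 kcal/mol too high. The product side comes with a -53.0 kcal/mol reaction energy in electronic energy between the separate, relaxed molecules of the two sides at ωB97M-V/def2-TZVP//B3LYP-D3(BJ)/def2-SVP in the gas phase. On that quantity, the blind forecast of -42.0 kcal/mol for the reaction energy in electronic energy between the separate, relaxed molecules of the two sides at ωB97M-V/def2-TZVP//B3LYP-D3(BJ)/def2-SVP in the gas phase came out 11.0 kcal/mol too high.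

The starting point of the count comes next. The two partners can form a complex, and the same saddle point then has a barrier in electronic energy above the complex of the two partners at ωB97M-V/def2-TZVP//B3LYP-D3(BJ)/def2-SVP in the gas phase that comes to 13.8 kcal/mol. At the geometry's own level, counted from the complex of the two partners the barrier in electronic energy at B3LYP-D3(BJ)/def2-SVP in the gas phase is 8.0 kcal/mol higher than counted from the separated molecules. One caution: in a basis of this size each partner borrows the other's basis functions once the two are close, which lowers the complex and the transition state by a few kcal/mol against the separated molecules (basis-set superposition).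

Then the level of theory. Keeping the structures fixed, on the geometries optimised at B3LYP-D3(BJ)/def2-SVP, the saddle point's and those of the minima on both sides, the barrier in electronic energy above the separated molecules in the gas phase comes to 2.7 kcal/mol at B3LYP-D3(BJ)/def2-SVP, 0.5 kcal/mol at B3LYP-D3(BJ)/6-31G(d), 6.8 kcal/mol at M06-2X/6-31G(d), 7.6 kcal/mol at ωB97X-D/def2-SVP and 7.7 kcal/mol at ωB97M-V/def2-TZVP. Expressed as shifts, going from B3LYP-D3(BJ)/def2-SVP to B3LYP-D3(BJ)/6-31G(d)//B3LYP-D3(BJ)/def2-SVP, in electronic energy in the gas phase, lowers the barrier, counted from the separated molecules, by 2.2 kcal/mol, whereas going from B3LYP-D3(BJ)/def2-SVP to M06-2X/6-31G(d)//B3LYP-D3(BJ)/def2-SVP, in electronic energy in the gas phase, raises the barrier, counted from the separated molecules, by 4.1 kcal/mol. Likewise, going from B3LYP-D3(BJ)/def2-SVP to ωB97X-D/def2-SVP//B3LYP-D3(BJ)/def2-SVP, in electronic energy in the gas phase, raises the barrier, counted from the separated molecules, by 4.9 kcal/mol.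

The medium comes at the end. For acetonitrile, going from the gas phase to a conductor-like polarizable continuum model of acetonitrile at B3LYP-D3(BJ)/def2-SVP, in electronic energy, raises the barrier, counted from the separated molecules, by 2.8 kcal/mol, and going from the gas phase to the SMD (solvation model based on density) continuum model of acetonitrile at B3LYP-D3(BJ)/def2-SVP, in electronic energy, raises the barrier, counted from the separated molecules, by 1.8 kcal/mol. For toluene, going from the gas phase to a conductor-like polarizable continuum model of toluene at B3LYP-D3(BJ)/def2-SVP, in electronic energy, raises the barrier, counted from the separated molecules, by 1.5 kcal/mol, and going from the gas phase to the SMD (solvation model based on density) continuum model of toluene at B3LYP-D3(BJ)/def2-SVP, in electronic energy, raises the barrier, counted from the separated molecules, by 1.3 kcal/mol.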